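Question: what does the step `N[CH2:7][CH:9](O)[OH:2].[H]/[N:4]=[CH:8]\C>>O[CH:9]=[O:2].C[CH:8]([NH2:4])[CH2:7]N` do to its reacting atoms, and how high is its barrier? In the diol `N[CH2:7][CH:9](O)[OH:2]`, C9 carries one hydrogen and two hydroxyl groups, one of them the O2-H2 group, and it is bonded to C7, a methylene carbon that bears an amino group. In the imine `[H]/[N:4]=[CH:8]\C`, C8 carries a methyl group and a hydrogen and is double-bonded to N4, which bears one hydrogen.

In this step, as in every member of its class, a carbon-carbon bond forms, a hydrogen-nitrogen bond forms, a carbon-carbon bond breaks, a hydrogen-oxygen bond breaks, a carbon-oxygen single bond becomes a double bond and a carbon-nitrogen double bond becomes a single bond; the members are steps that start from two molecules, all from a public data set and recomputed here. For the class it counts which bonds change and which of them share an atom, nothing else in the molecules; no member has more than 10 non-hydrogen atoms.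

C7-C8 forms between the methylene carbon of the diol and the imine carbon, and this joins the two molecules. C9-C7 breaks, which parts C9 and its two oxygens from the methylene carbon and its amino group. O2-H2 breaks and N4-H2 forms, giving H2 a new partner on nitrogen. C9-O2 rises to a double bond and C8-N4 drops to a single bond. At the saddle point the reacting atoms C7, C8, N4, H2, O2 and C9 form a ring of six atoms. One product is formic acid, `[O:2]=[CH:9]O`, in which C9 bears a hydrogen, a hydroxyl group and the double-bonded O2. The other is the diamine `C[CH:8]([NH2:4])[CH2:7]N`: its new bond is C7-C8, and C8 now bears the methyl group, a hydrogen, C7 and the amino group of N4, which holds the former H2.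

Both barriers count from the separated molecules, at B3LYP-D3(BJ)/def2-SVP, with geometries and harmonic frequencies of that level, as ideal gases at 298.15 K and 1 atm each; in this class two molecules meet at the saddle point. A Gibbs free energy of activation adds to the electronic barrier the changes in zero-point energy, thermal enthalpy and, times minus the temperature, entropy. This step has an electronic barrier of 49.4 kcal/mol; in free energy it stands at 59.1 kcal/mol: a correction of +9.7 kcal/mol. By itself the entropy term is +11.3 kcal/mol: two molecules that moved freely are one unit at the saddle point, and that motion is now vibration. In the 129 steps counted for this class the median correction is +11.1 kcal/mol, four in five from +9.9 kcal/mol to +12.4 kcal/mol; this step's correction lies under that range. To estimate a further step of this class, add 11.1 kcal/mol to its electronic barrier and expect to be within 1.3 kcal/mol, as for at least four in five counted steps. For this step the sum is 60.5 kcal/mol, the computed barrier 59.1 kcal/mol: a gap of 1.4 kcal/mol, outside the margin. B3LYP-D3(BJ)/def2-SVP puts this step's electronic barrier too low: on the same geometries ωB97M-V/def2-TZVP gives 62.7 kcal/mol.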